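`CS(=O)(=O)[N:8]=[N+:7]=[N-:2].CO[CH:1]=[CH2:5]`

A methanesulfonyl group sits on N8 of the azide and a methoxy group on C1 of the alkene in `CS(=O)(=O)[N:8]=[N+:7]=[N-:2].CO[CH:1]=[CH2:5]>>CO[C@@H:1]1[N:2]=[N:7][N:8](S(C)(=O)=O)[CH2:5]1`. N2 is the terminal nitrogen of the azide, N7 its central nitrogen, and C5 is the bare methylene end of the alkene. Two new bonds are drawn, N8-C5 and N2-C1, so the sulfonyl-bearing nitrogen ends up on the methylene carbon and the terminal nitrogen on the methoxy-bearing carbon. C5-C1 drops to a single bond, N8-N7 drops to a single bond, and the product holds a ring of five atoms.

As drawn, from left to right, this step is a 1,3-dipolar cycloaddition of an azide to an alkene.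

How high is the barrier of this step, and is it one number or several? What happens to it when the kind of energy, the level or the medium is changed?

Unless something else is named, barriers are counted from the separated molecules and given in electronic energy, in the gas phase, at ωB97M-V/def2-TZVP//B3LYP-D3(BJ)/def2-SVP. On that footing the calculation gives a 23.7 kcal/mol barrier above the separated molecules, in electronic energy at ωB97M-V/def2-TZVP//B3LYP-D3(BJ)/def2-SVP in the gas phase.

What do the other kinds of energy make of the same saddle point? With zero-point energy included, the step has a 24.4 kcal/mol barrier above the separated molecules, in electronic energy with zero-point energy at ωB97M-V/def2-TZVP//B3LYP-D3(BJ)/def2-SVP in the gas phase. Enthalpy gives a 24.0 kcal/mol barrier above the separated molecules, in enthalpy at ωB97M-V/def2-TZVP//B3LYP-D3(BJ)/def2-SVP in the gas phase. Free energy comes next, and the harmonic treatment gives a 36.5 kcal/mol barrier above the separated molecules, in free energy (harmonic, 1 atm) at ωB97M-V/def2-TZVP//B3LYP-D3(BJ)/def2-SVP in the gas phase.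

What about the soft vibrations? The treatment of low modes after Grimme gives each vibration an entropy between that of a harmonic oscillator and that of a free rotor, closer to the rotor the softer the vibration, while zero-point energy and enthalpy stay harmonic. With that treatment the step has a 37.2 kcal/mol barrier above the separated molecules, in free energy (low modes after Grimme, 1 atm) at ωB97M-V/def2-TZVP//B3LYP-D3(BJ)/def2-SVP in the gas phase.

And the standard state? The harmonic treatment now brings a 34.6 kcal/mol barrier above the separated molecules, in free energy (harmonic, 1 M) at ωB97M-V/def2-TZVP//B3LYP-D3(BJ)/def2-SVP in the gas phase. The treatment after Grimme brings a 35.3 kcal/mol barrier above the separated molecules, in free energy (low modes after Grimme, 1 M) at ωB97M-V/def2-TZVP//B3LYP-D3(BJ)/def2-SVP in the gas phase.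

Which values do other levels give on the same geometries? On the geometries optimised at B3LYP-D3(BJ)/def2-SVP, the saddle point's and those of the minima on both sides, the barrier in electronic energy above the separated molecules in the gas phase comes to 16.8 kcal/mol at B3LYP-D3(BJ)/def2-SVP, 20.3 kcal/mol at B3LYP-D3(BJ)/def2-TZVP, 26.1 kcal/mol at M06-2X/def2-TZVP, 22.0 kcal/mol at ωB97X-D/def2-SVP and 23.7 kcal/mol at ωB97M-V/def2-TZVP.

How far does each stand from the level of the geometries? With the basis set alone changed, in electronic energy in the gas phase, the change from B3LYP-D3(BJ)/def2-SVP to B3LYP-D3(BJ)/def2-TZVP//B3LYP-D3(BJ)/def2-SVP raises the barrier, counted from the separated molecules, by 3.5 kcal/mol. With the functional alone changed, in electronic energy in the gas phase, the change from B3LYP-D3(BJ)/def2-SVP to ωB97X-D/def2-SVP//B3LYP-D3(BJ)/def2-SVP raises the barrier, counted from the separated molecules, by 5.2 kcal/mol. With both changed, in electronic energy in the gas phase, the change from B3LYP-D3(BJ)/def2-SVP to M06-2X/def2-TZVP//B3LYP-D3(BJ)/def2-SVP raises the barrier, counted from the separated molecules, by 9.3 kcal/mol.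

What remains is the medium. For one solvent, the barrier, counted from the separated molecules, rises by 1.2 kcal/mol on the way from the gas phase into a conductor-like polarizable continuum model of acetonitrile, at B3LYP-D3(BJ)/def2-SVP, in electronic energy. With the other model of that solvent, the barrier, counted from the separated molecules, moves by 0.6 kcal/mol on the way from the gas phase into the SMD (solvation model based on density) continuum model of acetonitrile, at B3LYP-D3(BJ)/def2-SVP, in electronic energy: the two values count as about the same. For the second solvent, the barrier, counted from the separated molecules, moves by 0.7 kcal/mol on the way from the gas phase into a conductor-like polarizable continuum model of toluene, at B3LYP-D3(BJ)/def2-SVP, in electronic energy: the two values count as about the same. With its other model, the barrier, counted from the separated molecules, falls by 1.1 kcal/mol on the way from the gas phase into the SMD (solvation model based on density) continuum model of toluene, at B3LYP-D3(BJ)/def2-SVP, in electronic energy.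

Where does the step lead? The step shows a -20.0 kcal/mol reaction energy between the minima at the two ends of the path, in electronic energy at B3LYP-D3(BJ)/def2-SVP in the gas phase. The path ends on a -25.8 kcal/mol reaction energy between the minima at the two ends of the path, in electronic energy at ωB97M-V/def2-TZVP//B3LYP-D3(BJ)/def2-SVP in the gas phase.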